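The reactant `C[C@@H:7]1[C:2](=[O:5])[CH2:3][NH:1]1` is a four-membered ring made of N1, C7, C2 and C3. C2 is a carbonyl carbon, doubly bonded to O5, which stands outside the ring. On one side of C2 lies C7, a stereocentre that bears a methyl group and a hydrogen atom; on the other side lies the methylene carbon C3. Both C7 and C3 are bonded to N1, which carries one hydrogen atom. The products are carbon monoxide, `[O+:5]#[C-:2]`, and an open chain, `C[CH+:7][NH:1][CH2-:3]`, in which N1 still joins C7 and C3. In the chain as drawn, C7 holds a formal positive charge and C3 a formal negative charge. Reading from one side of the equation to the other, C2 must leave the ring with O5. C7-C2 breaks, and C3-C2 breaks as well. C2-O5, drawn double in the reactant, is drawn triple in the carbon monoxide. At the saddle point, four of the five reacting atoms form a ring, and one bond that changes lies outside that ring.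

The saddle point and the minima on both sides of it were optimised at B3LYP-D3(BJ)/def2-SVP in the gas phase. Every other level enters as a single point on those geometries. How high is the barrier to this loss of carbon monoxide? By how much does the number differ from one level to another? What does the dispersion term contribute?

A convention comes before any energy: what follows is electronic energy at B3LYP-D3(BJ)/def2-SVP in the gas phase wherever nothing else is named, with each barrier counted from the minimum at the reactant end of the path.

The dispersion term is taken by itself: at B3LYP-D3(BJ)/def2-SVP, in electronic energy, the D3(BJ) dispersion term moves the barrier, counted from the minimum at the reactant end of the path, by 0.8 kcal/mol, which counts as about the same. Next come the two levels with another functional and another basis set. For the former of these, going from B3LYP-D3(BJ)/def2-SVP to M06-2X/def2-TZVP//B3LYP-D3(BJ)/def2-SVP, in electronic energy in the gas phase, raises the barrier, counted from the minimum at the reactant end of the path, by 2.0 kcal/mol. For the latter, going from B3LYP-D3(BJ)/def2-SVP to ωB97M-V/def2-TZVP//B3LYP-D3(BJ)/def2-SVP, in electronic energy in the gas phase, raises the barrier, counted from the minimum at the reactant end of the path, by 4.5 kcal/mol.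

The barriers themselves come in the same order of levels: on the geometries optimised at B3LYP-D3(BJ)/def2-SVP, the saddle point's and those of the minima on both sides, the barrier in electronic energy above the minimum at the reactant end of the path in the gas phase comes to 39.2 kcal/mol at B3LYP-D3(BJ)/def2-SVP, 40.0 kcal/mol at B3LYP/def2-SVP, 41.3 kcal/mol at M06-2X/def2-TZVP and 43.8 kcal/mol at ωB97M-V/def2-TZVP.

How much energy separates the ring from the two fragments? The geometry's own level yields a reaction energy of 27.8 kcal/mol in electronic energy between the minima at the two ends of the path at B3LYP-D3(BJ)/def2-SVP in the gas phase. With the dispersion term left out, the calculation finds a reaction energy of 27.9 kcal/mol in electronic energy between the minima at the two ends of the path at B3LYP/def2-SVP//B3LYP-D3(BJ)/def2-SVP in the gas phase. The third level has a reaction energy of 26.2 kcal/mol in electronic energy between the minima at the two ends of the path at M06-2X/def2-TZVP//B3LYP-D3(BJ)/def2-SVP in the gas phase. The fourth level returns a reaction energy of 29.8 kcal/mol in electronic energy between the minima at the two ends of the path at ωB97M-V/def2-TZVP//B3LYP-D3(BJ)/def2-SVP in the gas phase.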